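Which bonds change in the step `C[CH2:9]C.N[N:8](O)[CH:7]=O>>C[CH:9](C)[CH:7]=O.N[NH:8]O`, and how far apart do its barriers stand in two kinds of calculation?

The class of this step gathers steps that start from two molecules, drawn from a public data set and recomputed alike, in each of which, as here, a carbon-carbon bond forms, a hydrogen-nitrogen bond forms, a carbon-hydrogen bond breaks and a carbon-nitrogen bond breaks. The sorting looks at the changing bonds and at which of them share an atom, at nothing beyond in the molecules; the members hold up to 10 non-hydrogen atoms.

C9-C7 and H9-N8 have to be made, and C9-H9 and N8-C7 have to be broken. One molecule is propane, `C[CH2:9]C`, whose central carbon C9 bears two methyl groups, H9 and one further hydrogen. The other, `N[N:8](O)[CH:7]=O`, is a formamide: its nitrogen N8 bears an amino group, a hydroxyl group and the formyl carbon C7, and carries no hydrogen as drawn, while C7 bears one hydrogen and a doubly bonded oxygen. No atom in the drawing carries a formal charge. Propane supplies C9 and H9, and the other molecule supplies N8 and C7. Each bond to be broken lies inside one molecule, and each bond to be made joins the two molecules. At the saddle point the reacting atoms C9, H9, N8 and C7 form a ring of four atoms. In the product `C[CH:9](C)[CH:7]=O`, C9 bears the formyl carbon where it bore H9; in the product `N[NH:8]O`, N8 bears the former H9 where it bore C7.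

Geometries from B3LYP-D3(BJ)/def2-SVP; on them electronic energies in the gas phase, barriers from the separated molecules. At B3LYP/def2-SVP this step's barrier is 73.7 kcal/mol, at B3LYP-D3(BJ)/def2-SVP 67.4 kcal/mol: a move by -6.3 kcal/mol. Its class, 130 steps computed alike, has a median of -6.1 kcal/mol for that change, with eight of ten from -7.7 kcal/mol to -4.8 kcal/mol: this step lies inside that span. With the median of the class added, the barrier at B3LYP/def2-SVP met the one at B3LYP-D3(BJ)/def2-SVP within 1.6 kcal/mol in eight of ten or more of the counted steps; the same sum and allowance serve for a next step computed alike. If nothing is added, this step's barrier at B3LYP/def2-SVP is 6.3 kcal/mol off the one at B3LYP-D3(BJ)/def2-SVP; adding the median gives 67.6 kcal/mol and leaves 0.2 kcal/mol: within the allowance. The 130 steps counted include this step.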